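Look at the reactant `C=[C:3](N)[CH:5]([OH:1])[C:7](C)=[CH2:4]` and ask what sits around the reacting atoms. C5 is the carbon in the middle. It carries the hydroxyl group, O1 with its hydrogen H1, and it is joined to two alkene carbons. One of them is C3, which bears an amino group and a terminal methylene. The other is C7, which bears a methyl group and is doubly bonded to the terminal methylene C4. Now look at the product `C=[C:3](N)[C:7](C)([CH3:4])[CH:5]=[O:1]`. There C5 is an aldehyde carbon, and C7 is a quaternary carbon with two methyl groups, one of them built from C4 and H1.

Which bonds have to change? O1-H1 breaks and C4-H1 forms, so the hydroxyl hydrogen ends up on the methylene end. C5-C3 breaks and C3-C7 forms, so the amino-substituted vinyl carbon moves from C5 to its neighbour. C5-O1 rises to a double bond, and C7-C4 drops to a single bond. At the transition state the reacting atoms form a ring of six atoms.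

What would you expect from the structures alone? The forecaster reasoned that the hydrogen transfer triggers the migration. It reasoned that positive character would build on C7 as H1 moves toward C4, and that the methyl-bearing C7 could tolerate it. The forecaster thought that C3 would respond only once that character had developed, so O1-H1 should change before C5-C3. The path was therefore expected to run in two stages over one saddle point. The forecaster pictured a transition state roughly midway, where the hydrogen should be largely transferred and the skeleton only partly reorganised. On the cost, the forecaster argued that a neutral hydroxyl group would have to give up its hydrogen unassisted across a compact ring, and it thought that the good migrating group would only partly offset this.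

Now we walk along the computed path. Two conventions come before anything else. On the energies, energies are given in electronic energy at B3LYP-D3(BJ)/def2-SVP in the gas phase, unless something else is named, and a barrier is counted from the minimum at the reactant end of the path. On the bonds, the bond orders are of Wiberg's kind, in the IAO basis and the charges are IAO charges.

Where do the atoms stand at the start of the stretch? Keep your eye on H1 and on its distances to O1 and C4: 1% into the stretch of the path in which the bonds change, the electronic energy at B3LYP-D3(BJ)/def2-SVP in the gas phase stands at 20.8 kcal/mol above the minimum at the reactant end of the path; C4-H1 is 1.77 Å long (bond order 0.07), C3-C7 is 2.40 Å long (0.02), O1-H1 is 0.97 Å long (0.77), C5-C3 is 1.54 Å long (0.94).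

Where is the top of the climb? In the calculation, the transition state lies at 16% of the stretch of the path in which the bonds change. What does the hydrogen do relative to the skeleton there? O1-H1 is further along than C5-C3 at the transition state. Do the two bonds to H1 go their separate ways along the path? Along the path O1-H1 and C4-H1 change together.

Move on past the saddle point, and look this time at C3 and at its two partners C5 and C7: 26% into the stretch of the path in which the bonds change, the electronic energy at B3LYP-D3(BJ)/def2-SVP in the gas phase stands at 56.3 kcal/mol above the minimum at the reactant end of the path; C4-H1 is 1.13 Å long (bond order 0.85), C3-C7 is 2.34 Å long (0.17), O1-H1 is 2.05 Å long (0.06), C5-C3 is 1.61 Å long (0.78).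

The carbon skeleton still has its own way to go from there. For the bond that C3 gives up, C5-C3 is half changed at 58% of the stretch of the path in which the bonds change. For the bond it makes, C3-C7 is half changed at 67% of that stretch.

With the walk done, you can set it against what was said in advance. On the sequence: the blind forecast that O1-H1 would change before C5-C3 along the path holds: along the path C5-C3 lags behind O1-H1. The forecast that the path would run in two stages holds: the path runs in two stages through a single transition state, with no minimum between them. As to where the saddle point sits, the forecast that the transition state would be central holds: judged by how far the bond changes have come, the transition state is central.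

How high is the climb? The path's own top corresponds to a barrier of 59.1 kcal/mol in electronic energy above the minimum at the reactant end of the path at B3LYP-D3(BJ)/def2-SVP in the gas phase. A single-point energy on the same geometries yields a barrier of 62.7 kcal/mol in electronic energy above the minimum at the reactant end of the path at ωB97M-V/def2-TZVP//B3LYP-D3(BJ)/def2-SVP in the gas phase. For the height, the blind forecast of 40.0 kcal/mol for the barrier in electronic energy above the minimum at the reactant end of the path at B3LYP-D3(BJ)/def2-SVP in the gas phase came out 19.1 kcal/mol too low.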